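Begin with what stays put. On both sides of this step the metal keeps its ligands other than the hydride, and the organic partner keeps its fused rings, its ring oxygen, its tertiary alcohol and its branched alkenyl chain. Here is the step, and take your time over it: `CC(C)C/C=C1\O[C@H]2C[C@@H](C)C[C:7](=[O:2])[C@H]2[C@@]1(C)O.[IrH+:6]<-1<-2<-3<-4<-5(<-[c]6(C)[c]4(C)[c]3([c]1([c-]62C)C)C)[N:4](S(=O)(=O)C)CC[NH2:1]5>>CC(C)C/C=C1\O[C@H]2C[C@@H](C)C[C@@H:7]([OH:2])[C@H]2[C@@]1(C)O.[Ir+:6]<-1<-2<-3<-45([N:4](CC[NH:1]5)S(=O)(=O)C)<-[c-]5(C)[c]4([c]1(C)[c]2([c]53C)C)C`. Both geometries and energies were computed with the neural network potential OrbMol v2. Before you read the metal, learn the notation. Arrows in the drawing mark atoms through which ligands lend electrons to the metal, and arrows from neighbouring carbons stand together for one side-on hold.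

What sits on the metal? The ligands on Ir6 at the start include pentamethylcyclopentadienyl and a mesylated ethylenediamine. Look for the labels there: Ir6 bears the hydrogen we call H6, N1 bears the one we call H1, and N4 is the nitrogen that carries the sulfonyl group. Now turn to the organic partner, where C7-O2 is a ketone on the all-carbon ring. Which atoms move? As drawn, the step is a transfer of two hydrogens, one from iridium and one from nitrogen, to a carbonyl group. As drawn, C7-H6 and O2-H1 form while Ir6-H6 and N1-H1 break. What charge does the whole carry? The whole is neutral, as the charges drawn on the metal and on its ring cancel. And how do the partners stand to each other? The two drawn molecules form one complex at the start and at the end.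

The drawing leaves the shape open, and you have three questions to put to it. How far has each hydrogen gone at the top? What becomes of the ketone? What happens to the metal's hold on its nitrogens?

Take the hydrogens in turn, starting from their old partners. Ir6-H6 is 1.59 Å at the outset and 1.86 Å at the top, and N1-H1 is 1.02 Å at the outset and 1.20 Å at the top. Then see them arrive. C7-H6 is 1.27 Å at the top and 1.10 Å at the finish, and O2-H1 is 0.98 Å at the finish. At the transition state the hydride lies nearer to carbon than to the metal but still bridges both, and the proton is on the move. No length is given for O2-H1 at the transition state, where the method is less sure. The angle N1-H1-O2 is 166° at the top. Follow the ketone next. At the top O2-C7 reads 1.32 Å; it is 1.22 Å at the outset and 1.42 Å at the finish. Then go to the nitrogens on Ir6. Ir6-N1 goes from 2.15 Å through 2.09 Å at the top to 1.98 Å, and Ir6-N4 moves from 2.14 Å through 2.09 Å at the top to 2.01 Å.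

What does the climb cost? OrbMol v2 imitates ωB97M-V/def2-TZVPD; a small network trained at this level on similar steps corrected its electronic energies. The electronic energies contain no zero-point energy, while a hydrogen moves in this step. Energies are gas-phase electronic energy, measured from the first minimum. You pay an activation barrier of 19.2 kcal/mol. A single arrangement and conformer of the partners was followed, and a lower one may exist. The step ends 5.2 kcal/mol above its start. That leaves 14.0 kcal/mol for the reverse step.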